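`c12c(cc([nH]2)-c2n[nH]c3cc(C#N)ccc23)n[c:2]([N:3]([C:7](=[O:4])[c:5]2cccc[cH:1]2)[CH3:6])cc1`

A: The part that moves is the bond C7-N3, between the carbonyl carbon and the amide nitrogen of this molecule: `c12c(cc([nH]2)-c2n[nH]c3cc(C#N)ccc23)n[c:2]([N:3]([C:7](=[O:4])[c:5]2cccc[cH:1]2)[CH3:6])cc1`

B: The step is a rotation about the bond from carbon to nitrogen of an N-aryl amide. N3 bears the methyl carbon C6 and the ring carbon C2, which sits beside the nitrogen of a pyridine ring. C7 bears O4 and, through C5, a phenyl ring that includes C1. The pyridine ring is fused to a pyrrole ring, and that pyrrole ring carries an indazole with a nitrile on its benzene ring, away from the axis.

A: The source of both geometries and energies is the neural network potential OrbMol v2. Ahead of that calculation came a blind forecast: the forecaster had the drawing, the type of step and a note on the start, and no number.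

B: The forecaster read C7-N3 as a tertiary amide bond with partial double-bond character, whose rotation would break the donation of the N3 lone pair into the carbonyl. That donation, the forecaster reasoned, was already weakened, as the lone pair was shared with the ring at C2, whose adjacent ring nitrogen pulled electrons away, and the phenyl at C7 cross-conjugated with the carbonyl. The barrier was therefore placed below that of a simple dialkyl amide, with the gas phase offering the polar starting form no stabilising surroundings and crowding in that form trimming the barrier a little further. In the starting form the forecaster pictured the rings face to face, turned out of the amide plane, which spared the electrons of the ring a repulsion with the lone pairs of O4. In the final form the forecaster had the ring at C2 beside O4 and the methyl crowding the phenyl. The ring nitrogen, bearing no hydrogen, was thought to ease this by letting the ring flatten toward a weak contact between a ring hydrogen and O4, yet the remaining repulsion and crowding still placed the final form above the starting form. At the top of the barrier, the forecaster reasoned, C7-N3 would lose its double-bond character and stretch.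

A: Now the calculation. OrbMol v2 approximates ωB97M-V in def2-TZVPD. Which groups change places?

B: In the starting form C6 stands on the side of O4, and in the final form C2 does.

A: How tall is the climb?

B: Values are gas-phase electronic energy, counted from the starting form. The path crosses a 10.1 kcal/mol barrier, with 8.6 kcal/mol for the reverse step. The path began from a single initial conformer. The guess for the barrier, 14.0 kcal/mol, came out 3.9 kcal/mol too high.

A: How do the two ends compare?

B: Counted from the start, the final form is 1.5 kcal/mol higher. The forecast of 2.0 kcal/mol for end minus start was 0.5 kcal/mol too high.

A: What does the axis do?

B: C7-N3 is 1.38 Å in the starting form, 1.45 Å at the top of the barrier and 1.38 Å in the final form. For the axis at the saddle point the guess, 1.45 Å, equals what was computed.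

A: And the bonds at C7?

B: C7-O4 reads 1.20 Å at the top of the barrier, against 1.22 Å in the starting form and 1.22 Å in the final form. C7-C5 is 1.50 Å in the starting form, 1.49 Å at the top of the barrier and 1.50 Å in the final form.

A: What happens at N3?

B: The total of the bond angles around N3 goes from 354° in the starting form to about 350° at the top of the barrier and to 360° in the final form.

A: Which motions come along with the rotation?

B: C7-C5 turns as well on the way. The tilt about C7-C5, counted from flat, moves from about 35° through about 10° at the top of the barrier to about 55°. The group joined through N3-C2 turns as well.

A: How do the torsions read along the path?

B: At the top of the barrier the torsion angle O4-C7-N3-C6 comes to 78°; it is about 0° in the starting form and about 170° in the final form. In the starting form the dihedral angle O4-C7-N3-C2 is about -150°, at the top of the barrier -66°, in the final form about -10°. At the top of the barrier both groups on N3 lean toward O4, one on each face of the carbonyl plane.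

A: Did the calculation cover every route across?

B: Just one of the two paths over the top was computed.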